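Start with what sits around the reacting atoms in `N#Cc1cccc([C:2]2=[C:3](C(F)(F)F)[CH2:7][C:8](=[O:5])[CH2:9]2)c1>>N#Cc1cccc([C:2]([C:3](C(F)(F)F)=[CH2:7])=[CH2:9])c1.[C-:8]#[O+:5]`. As drawn, from left to right, this step is a cheletropic loss of carbon monoxide from a cyclic ketone to a diene.

You have a ketone built on a five-membered ring of C2, C3, C7, C8 and C9, with one carbon-carbon double bond in it, C3-C2. What does each of these ring atoms carry? C2 bears a phenyl ring, and that phenyl ring has a cyano group in the meta position. C3, the other end of the double bond, bears a trifluoromethyl group. C8 is the carbonyl carbon, doubly bonded to O5. On each side of C8 lies a methylene group: C7 links it to C3, and C9 links it to C2. Neither methylene carbon carries any group, only its two hydrogens.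

Which bonds change, then? Two bonds break, C7-C8 and C9-C8, and these are the two ring bonds at the carbonyl carbon. C8 departs with O5 as carbon monoxide, and C8-O5 rises to a triple bond. And the four ring carbons that remain? C7-C3 rises to a double bond, C2-C9 rises to a double bond, and C3-C2 drops to a single bond. The ring is gone, and you now have an open-chain diene with a methylene end at C7 and another at C9. The bonds of the phenyl ring, the cyano group and the trifluoromethyl group stay as drawn on both sides, and every hydrogen stays on its carbon.

Barriers from the reactant at its lowest located minimum, in electronic energy, in the gas phase, on geometries optimised at B3LYP-D3(BJ)/def2-SVP. At M06-2X/def2-TZVP this step's barrier is 53.8 kcal/mol, at ωB97M-V/def2-TZVP 55.9 kcal/mol: a move by +2.1 kcal/mol. In its class, 378 steps computed alike, the same change comes to +2.4 kcal/mol in the median and to between +2.0 kcal/mol and +2.7 kcal/mol in eight of ten: this step lies inside that span. In eight of ten or more of these steps the class's median, added to the barrier at M06-2X/def2-TZVP, gave the barrier at ωB97M-V/def2-TZVP to within 0.4 kcal/mol: on a next step of the class computed alike allow for that much. Tried on this step: 56.2 kcal/mol expected, 55.9 kcal/mol found at ωB97M-V/def2-TZVP: off by 0.3 kcal/mol, inside the allowance.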